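Which bonds between labelled atoms have to be made and broken in `C[C:9](=[O:5])[N:4](c1cccc([N+](=O)[O-])c1)[SiH3:7]>>C/[C:9]([O:5][SiH3:7])=[N:4]\c1cccc([N+](=O)[O-])c1`? Si7-O5 has to form and Si7-N4 has to break.

The step drawn here, read from left to right, is a 1,3-shift of a silyl group from nitrogen to oxygen.

What surrounds the reacting atoms in the reactant? In `C[C:9](=[O:5])[N:4]([SiH3:7])c1cccc([N+](=O)[O-])c1`, N4 has three neighbours: Si7, C9 and a benzene ring. That six-membered ring bears a nitro group meta to N4, with a formal positive charge on the nitro nitrogen and a formal negative charge on one of its oxygens, so the molecule as a whole is neutral. C9 holds a methyl group and is doubly bonded to O5, which has no further neighbour. Si7 bears three hydrogens.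

How far apart are the two atoms that share the silyl group? N4 and O5 are each bonded to C9 and have no bond to each other, so the silyl group ends up two bonds away from its starting atom.

What is new in the product, `C/[C:9](=[N:4]\c1cccc([N+](=O)[O-])c1)[O:5][SiH3:7]`? O5 now bears Si7, and C9-O5 drops to a single bond. N4-C9 rises to a double bond, and N4 has C9 and the benzene ring as its two neighbours.

Electronic energies in the gas phase, barriers from the reactant at its lowest located minimum; both levels on geometries from B3LYP-D3(BJ)/def2-SVP.

From B3LYP-D3(BJ)/def2-SVP to B3LYP-D3(BJ)/def2-TZVP this step's barrier goes from 11.5 kcal/mol to 11.0 kcal/mol: by -0.5 kcal/mol.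

Over 185 steps of the class, computed alike, that change has a median of -0.5 kcal/mol; its middle eight tenths run from -0.9 kcal/mol to -0.2 kcal/mol: this step lies inside that span.

What carries over to a next step computed alike is the barrier at B3LYP-D3(BJ)/def2-SVP plus the class's median, with an allowance of 0.4 kcal/mol, as an estimate of the barrier at B3LYP-D3(BJ)/def2-TZVP: in the class itself that held for eight of ten or more of the steps.

If nothing is added, this step's barrier at B3LYP-D3(BJ)/def2-SVP is 0.5 kcal/mol off the one at B3LYP-D3(BJ)/def2-TZVP; the class's median added gives a sum of 11.0 kcal/mol, 0.0 kcal/mol away: within the allowance.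

The 185 steps counted include this step.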